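Student: When `C=C(N=O)C(=O)OC` falls apart into `CON=O` and `C=C=C=O`, which bonds go in what sequence, and how high is the climb?

Tutor: Start with what the drawing shows, using the labelled form `C=[C:2]([N:8]=O)[C:7](=O)[O:5]C`. C2 is an alkene carbon that carries a terminal methylene group on one side. It also bears two substituents: the nitroso group, attached through N8, and the methyl ester, attached through the carbonyl carbon C7. The methoxy oxygen O5 sits on C7. In the products, O5 and its methyl group are found on N8, and the carbon skeleton is left as a cumulated chain ending in the carbonyl oxygen. One bond has to be made and two have to be given up. O5-N8 forms. C2-N8 breaks. C7-O5 breaks. The four atoms C2, N8, O5 and C7 make up the ring of four atoms at the transition state.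

What would one expect from the structures alone? The forecaster reasoned that the lone pairs on the ester oxygen should reach for the nitroso nitrogen at the outset. It thought that the bond from the alkene carbon to nitrogen would yield only once nitrogen had its new oxygen partner. The forecaster therefore pictured a path that would run in two stages, with the oxygen transfer expected to come ahead of the departure of the nitrite. The forecaster judged the products to be high in energy, so the transition state should look like them. For the barrier, the forecaster argued that two bonds would be spent against one new bond and a cumulated chain within a small ring, and it guessed a value on those grounds.

Now follow the path itself. Two conventions come before anything else: bond orders are Wiberg bond orders in the IAO basis and charges are IAO charges, and barriers are counted from the minimum at the reactant end of the path; unless something else is named they are given in electronic energy, in the gas phase, at B3LYP-D3(BJ)/def2-SVP.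

Look at the three changing bonds at a point near the reactant end: at 26% of the stretch of the path in which the bonds change the electronic energy at B3LYP-D3(BJ)/def2-SVP in the gas phase is 35.4 kcal/mol above the minimum at the reactant end of the path, with O5-N8 at 2.18 Å (bond order 0.10), C2-N8 at 1.87 Å (0.71), C7-O5 at 1.38 Å (0.98).

Where is the top of the climb? In the calculation, the transition state lies at 70% of the stretch of the path in which the bonds change. The top corresponds to a 69.5 kcal/mol barrier in electronic energy above the minimum at the reactant end of the path at B3LYP-D3(BJ)/def2-SVP in the gas phase. A single-point energy on the same geometry yields a 78.3 kcal/mol barrier in electronic energy above the minimum at the reactant end of the path at ωB97M-V/def2-TZVP//B3LYP-D3(BJ)/def2-SVP in the gas phase. On the height, the blind forecast of 50.0 kcal/mol for the barrier in electronic energy above the minimum at the reactant end of the path at B3LYP-D3(BJ)/def2-SVP in the gas phase lies 19.5 kcal/mol under the calculated value.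

Concerning the place of the saddle point among the bond changes: the blind forecast that the transition state would be late holds: judged by how far the bond changes have come, the transition state is late.

What about the sequence of the bond to nitrogen that is given up and the one that is made? The markers are these: C2-N8 is half changed at 43% of the stretch of the path in which the bonds change, and O5-N8 is half changed at 67% of that stretch. The blind forecast that O5-N8 would change before C2-N8 along the path does not hold: along the path C2-N8 changes before O5-N8.

As to the number of stages, the forecast that the path would run in two stages does not hold: the path has a single stage.

Finally, look at the same three bonds at the product end of the stretch, where the nitrite and the cumulated chain are two fragments: at 100% of the stretch of the path in which the bonds change the electronic energy at B3LYP-D3(BJ)/def2-SVP in the gas phase is 58.7 kcal/mol above the minimum at the reactant end of the path, with O5-N8 at 1.47 Å (bond order 0.96), C2-N8 at 2.77 Å (0.02), C7-O5 at 2.55 Å (0.03).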